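In the step `[CH2:9]=[O+:4][O-:1].COC[C:2](C)=[CH2:7]>>COC[C@@:2]1(C)[CH2:9][O:4][O:1][CH2:7]1`, what happens at C9-C2, O1-C7, C9-O4 and C2-C7, and what stands on each side?

The step drawn here, read from left to right, is a 1,3-dipolar cycloaddition of a carbonyl oxide to an alkene.

C9-C2 and O1-C7 are the two new bonds, and they join the two ends of one reactant to the two ends of the other. C9-O4 drops to a single bond, and C2-C7 drops to a single bond. The left side holds two molecules. The carbonyl oxide `[CH2:9]=[O+:4][O-:1]` is a chain of three atoms, C9, O4 and O1, with a formal positive charge on O4 and a formal negative charge on O1. The alkene `[CH2:7]=[C:2](C)COC` ends in the methylene carbon C7, and its other alkene carbon, C2, bears a methyl group and a methoxymethyl group. The right side holds one molecule, `COC[C:2]1(C)[CH2:9][O:4][O:1][CH2:7]1`, a saturated five-membered ring of three carbons and two neighbouring oxygens, with no formal charges. C2 is its quaternary carbon, with two ring branches that differ only in their labels, and the product is achiral despite the stereo mark in the step's drawing.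

A single level serves throughout, B3LYP-D3(BJ)/def2-SVP in the gas phase, for geometries and harmonic frequencies too; both reaction energies are differences between the separate, relaxed molecules of the two sides, product side less reactant side; in this class two molecules become one; 298.15 K, every species an ideal gas at 1 atm. In electronic energy the reaction energy is -67.7 kcal/mol, in free energy -49.1 kcal/mol: this step's correction comes to +18.6 kcal/mol. +14.5 kcal/mol is the entropy term by itself: two freely moving molecules have become one, which trades translation and rotation for vibration; beside the entropy term stands +4.1 kcal/mol of zero-point energy and thermal enthalpy. Leaving the class aside and counting all 22,021 computed steps in which two molecules become one, none larger than 28 non-hydrogen atoms, the median correction is +18.1 kcal/mol, four in five from +16.1 kcal/mol to +19.7 kcal/mol; where no class is known, add 18.1 kcal/mol to the electronic reaction energy and keep a margin of 2.0 kcal/mol. That margin comes from the classes counted, most of them cycloadditions, and does not hold for every class: many steps that join two molecules add only about 15 kcal/mol. Among 241 counted steps of this class the median correction is +17.9 kcal/mol; +17.2 kcal/mol to +18.6 kcal/mol holds four in five; this step's own correction lies at the upper end of that range. The finer rule puts the reaction energy in free energy of a further step of the class at its electronic reaction energy plus 17.9 kcal/mol, margin 0.7 kcal/mol, as far as that range reaches from the median; a margin here is on the correction alone, not on the reaction energy's own accuracy. On this step, by the count of molecules alone, -67.7 kcal/mol plus 18.1 kcal/mol gives -49.6 kcal/mol, 0.5 kcal/mol from the computed -49.1 kcal/mol: inside the count's margin of 2.0 kcal/mol. Worked with the class's median, -67.7 kcal/mol plus 17.9 kcal/mol comes to -49.8 kcal/mol, 0.7 kcal/mol from the computed -49.1 kcal/mol, inside the class's margin of 0.7 kcal/mol; on this step the rule by the count of molecules is the closer of the two.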